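The question is which bonds change in the step `C[C:8](/[CH:9]=[N:3]/c1ccc(Cl)cc1)=[N+:5]=[N-:2]>>C[c:8]1[cH:9][n:3](-c2ccc(Cl)cc2)[n:2][n:5]1` and how high its barrier stands.

As drawn, from left to right, this step is a ring closure of an alpha-diazoimine to a 1,2,3-triazole.

C8 carries a methyl group, C9 a single hydrogen, and N3 a para-chlorophenyl group. C8 and C9 are the two carbons of the chain that links the diazo group to the imine nitrogen. In the reactant, C8 is also the carbon of the diazo group: a double bond joins it to N5, which bears the positive formal charge, and N2, at the end of that group, bears the negative one. N2 has N5 as its sole neighbour, and C9 is joined to N3 by a double bond. The one new bond is N3-N2; it closes a five-membered ring of C8, C9, N3, N2 and N5. With alternating bonds drawn in that ring, C9-C8 rises to a double bond, and N3-C9 and C8-N5 each drop to a single bond. N3 now has three neighbours, C9, N2 and the aryl carbon, and the product bears no formal charges.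

Every structure stays as optimised in the gas phase; a solvent model changes the energy alone; the barriers told here are electronic energies, all at B3LYP-D3(BJ)/def2-SVP; as its zero a barrier has the minimum at the reactant end of the path.

This step's barrier stands at 6.7 kcal/mol in the gas phase and at 7.5 kcal/mol in a conductor-like polarizable continuum model of acetonitrile: a change of +0.8 kcal/mol.

In the class as counted, 39 steps, the median shift of the barrier is +0.8 kcal/mol; eight of ten lie between +0.7 kcal/mol and +1.0 kcal/mol; this step, itself counted, lies within that span.

As for a further step of this class, add 0.8 kcal/mol to the value in the gas phase, and the result estimates that step's barrier in the conductor-like model of acetonitrile; the margin on that is 0.2 kcal/mol, the span's greatest distance from the median; the margin speaks of the shift alone and leaves open whether the continuum model is right.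

Put to this step, the rule gives 6.7 kcal/mol plus 0.8 kcal/mol, or 7.5 kcal/mol: to the tenth the barrier computed in the conductor-like model of acetonitrile; the barrier in the gas phase, left as it is, lies 0.8 kcal/mol from the value computed in the conductor-like model of acetonitrile.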